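`C[C:7](=[O:6])[N:3](c1ccc([N+](=O)[O-])cc1)[SiH3:5]`

Notes to self, reading the reacting atoms as drawn: N3 carries three partners, namely the silyl group with Si5 and its three hydrogens, a phenyl ring with a nitro group para to N3, and the carbonyl carbon C7. C7 in turn bears a methyl group and is double-bonded to O6. The reaction as drawn: `C[C:7](=[O:6])[N:3](c1ccc([N+](=O)[O-])cc1)[SiH3:5]>>C/[C:7]([O:6][SiH3:5])=[N:3]\c1ccc([N+](=O)[O-])cc1`. The step drawn here, read from left to right, is a 1,3-shift of a silyl group from nitrogen to oxygen. The left-hand molecule is an amide of acetic acid whose nitrogen has silicon in place of hydrogen. The right-hand molecule is a silyl imidate, an open-chain isomer of that amide. New on the product side is Si5-O6, and gone is Si5-N3: Si5 passes from N3 to O6. N3-C7 rises to a double bond, and C7-O6 drops to a single bond. In the product, O6 is a two-coordinate oxygen between C7 and Si5. N3 now has two partners, C7 and the ring, and C7 carries the methyl group, O6 and N3. By reaction energy is meant the difference between the reactant and the product, each at its lowest located minimum; electronic energies in the gas phase are used throughout; one set of geometries, optimised at B3LYP-D3(BJ)/def2-SVP, serves both levels. The reaction energy of this step is -1.3 kcal/mol at B3LYP/def2-SVP, 0.8 kcal/mol at B3LYP-D3(BJ)/def2-SVP; that is a shift of +2.1 kcal/mol; so the reaction energy changes sign with the level. Over 198 counted steps of this class, shifts run from +1.0 kcal/mol to +3.6 kcal/mol in eight cases of ten, with a median of +1.9 kcal/mol; among those counted, this step lies inside that span. On a further step of the class, the class's rule gives that step's reaction energy at B3LYP-D3(BJ)/def2-SVP as the one at B3LYP/def2-SVP plus 1.9 kcal/mol, with a margin of 1.7 kcal/mol (how far that span reaches from its median); the margin is on the shift between the two levels alone, not on how accurate either level is. Worked on this step, -1.3 kcal/mol plus 1.9 kcal/mol makes 0.6 kcal/mol; at B3LYP-D3(BJ)/def2-SVP the calculation gives 0.8 kcal/mol, a gap of 0.2 kcal/mol, inside the margin.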